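`[CH:7]#[N+:8][O-:2].FC(F)[C:3](C(F)(F)F)=[O:6]>>FC(F)[C@:3]1(C(F)(F)F)[O:2][N:8]=[CH:7][O:6]1`

`FC(F)(F)[C:7]#[N+:8][O-:2].FC(F)[C:3](C(F)(F)F)=[O:6]>>FC(F)[C@@:3]1(C(F)(F)F)[O:2][N:8]=[C:7](C(F)(F)F)[O:6]1`

The two reactions drawn here belong to one class: read from left to right, each is a 1,3-dipolar cycloaddition of a nitrile oxide to a carbonyl group.

Both the hydrogen member and the trifluoromethyl member use one ketone, `[O:6]=[C:3](C(F)F)C(F)(F)F`, whose carbonyl carbon C3 is double-bonded to O6 and carries a difluoromethyl group and a trifluoromethyl group. Both also use a nitrile oxide, an open chain of three atoms with a triple bond C7-N8, a single bond N8-O2, a formal positive charge on N8 and a formal negative charge on O2. In each member two new bonds form: C7-O6 joins the end carbon of the nitrile oxide to the carbonyl oxygen, and O2-C3 joins the oxygen of the nitrile oxide to the carbonyl carbon. O6-C3 drops to a single bond and C7-N8 becomes a double bond; as drawn, no bond breaks. The one group that differs stands on C7. The hydrogen member has a hydrogen atom there, in `[CH:7]#[N+:8][O-:2]`; the trifluoromethyl member has a trifluoromethyl group there, in `[O-:2][N+:8]#[C:7]C(F)(F)F`. C7 is one of the atoms that gains a bond, the one to O6, so the varied group sits directly on a reacting atom. Each product is a neutral ring of five atoms, C3, O2, N8, C7 and O6, with a double bond between N8 and C7 and both fluorinated groups of the ketone on C3: `FC(F)[C@@]1(C(F)(F)F)OC=NO1` for the hydrogen member and `FC(F)[C@@]1(C(F)(F)F)ON=C(C(F)(F)F)O1` for the trifluoromethyl member.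

The geometries come from B3LYP-D3(BJ)/def2-SVP for both kinds of energy, the harmonic frequencies from the same level; either member's barrier starts from the separated molecules; a gap is called only where it is larger than 1.0 kcal/mol; the level and the medium stay the same throughout: B3LYP-D3(BJ)/def2-SVP, in the gas phase; a free energy here means 298.15 K and an ideal gas at 1 atm for every molecule; two freely moving molecules have become one body at the saddle point, which trades translation and rotation for vibration, and the free energy counts this trade where the electronic energy does not. The hydrogen member's barrier stands at 5.6 kcal/mol and the trifluoromethyl member's at 6.6 kcal/mol in electronic energy; the gap, 1.0 kcal/mol, is too close to call. In free energy the calculation gives 18.9 kcal/mol for the hydrogen member and 20.5 kcal/mol for the trifluoromethyl member, a gap of 1.6 kcal/mol with the hydrogen member as the lower. The change from electronic energy to free energy moves the hydrogen member's barrier by +13.3 kcal/mol and the trifluoromethyl member's by +13.9 kcal/mol; with its sign, as the trifluoromethyl member's barrier less the hydrogen member's, the gap reads +1.0 kcal/mol and then +1.6 kcal/mol: a move of 0.6 kcal/mol. Taking the counted pairs of the class together, 38 pairs of 39 reactions, a single barrier moves by a median of 13.4 kcal/mol, the gap of a pair by a median of 0.6 kcal/mol, signs left aside; eight of ten gaps stay within 1.4 kcal/mol; where the gap is called in electronic energy, in 33 pairs, the order holds in free energy in 28, turns in none and is too close to call in 5; this pair is among those counted. For a further pair of this class, what the gap is in electronic energy serves as the estimate in free energy, and eight of ten stay within 1.4 kcal/mol of that; a barrier by itself moves by 13.4 kcal/mol in the median, at least twice as far as a gap (0.6 kcal/mol); these numbers leave aside how near the harmonic treatment comes to the truth. Here the gap moves by 0.6 kcal/mol, which is within the allowance of 1.4 kcal/mol; in electronic energy the two are too close to call; in free energy the hydrogen member has the lower barrier.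

How often such an estimate holds was counted on some computed cases of the class; for further cases it may hold less often.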